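Let us start with the ring of atoms in which the bonds change, and draw it on the board with five corners. Three of the corners come from the dipole `[CH2:9]=[NH+:2][CH2-:7]`: the methylene carbon C9, the middle atom N2 and the other carbon end, C7. The remaining two come from the alkene `CCC/[CH:5]=[CH:3]\C`: C3, which carries the methyl group, and C5, which carries the propyl chain. As drawn, N2 bears a positive charge, C7 a negative one, and C9 is double-bonded to N2. C3 and C5 are joined by a double bond.

Now we write the whole change across the board: `[CH2:9]=[NH+:2][CH2-:7].CCC/[CH:5]=[CH:3]\C>>CCC[C@@H:5]1[CH2:7][NH:2][CH2:9][C@@H:3]1C`. Reading over the arrow, two bonds form, C9-C3 and C7-C5. C9-N2 drops to a single bond, and C3-C5 drops to a single bond. The charges of the drawing are gone on the right-hand side, and the product `CCC[C@@H:5]1[CH2:7][NH:2][CH2:9][C@@H:3]1C` is a saturated five-membered ring with a nitrogen in it, the methyl group on C3 and the propyl chain on C5.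

Here is the fork. The bonds do not tell the two paths apart: each makes C9-C3 and C7-C5 from the same two molecules, and each ends at that same drawn product. They go by two names, exo and endo, and the name belongs to the transition state, with methyl as the reference group on the alkene.

We have three questions for the board. At each transition state, how far has each new bond come, and does one of them stand ahead of the other? How high is each barrier? And once the two barriers stand side by side, is there anything at the transition states that sets the two paths apart?

Take the new bonds. To talk about how a bond has come along we need our terms: bond orders are Wiberg bond orders in the IAO basis and charges are IAO charges, at B3LYP-D3(BJ)/def2-SVP. We follow the exo path to its saddle point, with our eyes on C9-C3 and C7-C5. At the exo transition state, C9-C3 and C7-C5 are about equally far along. Now the endo path, with the same two bonds and the same five atoms in the ring. C7-C5 and C9-C3 are about equally far along at the endo transition state. And where does the saddle point stand on the road from the two molecules to the product? The transition state is early in both paths.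

Next come the heights. We fix our convention before a single energy goes on the board: here the level is ωB97M-V/def2-TZVP//B3LYP-D3(BJ)/def2-SVP in the gas phase, energies are told in electronic energy and a barrier is measured from the separated molecules, save where something else is named. Both paths have a barrier, and for the two of them the barrier in electronic energy above the separated molecules at ωB97M-V/def2-TZVP//B3LYP-D3(BJ)/def2-SVP in the gas phase on the exo path, 2.3 kcal/mol, and that on the endo path, 3.2 kcal/mol, are about the same. Put as a gap, the barrier in electronic energy above the separated molecules at ωB97M-V/def2-TZVP//B3LYP-D3(BJ)/def2-SVP in the gas phase of the endo path and that of the exo path lie 0.9 kcal/mol apart, which counts as about the same. For the fork on our board, the exo path and the endo path lie too close to name a winner.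

What, then, sets the two transition states apart? We go through the quantities one at a time: the progress of each new bond, then the charges on the four carbons C9, C7, C3 and C5. The two paths are about the same in the share of its change in bond order that C9-C3 has made, the share of its change in bond order that C7-C5 has made, the charge on C9, the charge on C7, the charge on C3 and the charge on C5, all at the transition state.

Next, the right-hand side of the arrow: what does each path come to in reaction energy? The reaction energy in electronic energy between the separate, relaxed molecules of the two sides at ωB97M-V/def2-TZVP//B3LYP-D3(BJ)/def2-SVP in the gas phase on the exo path, -71.3 kcal/mol, and that on the endo path, -71.7 kcal/mol, are about the same. One last line for the board is the pair of barriers at the geometry's own level, to set beside the pair we already have: the barrier in electronic energy above the separated molecules at B3LYP-D3(BJ)/def2-SVP in the gas phase on the exo path, 0.2 kcal/mol, and that on the endo path, 0.8 kcal/mol, are about the same.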